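The forecaster could see the structures, the bonds that change and what was asked. It could see no number from the calculation. The step as drawn: `o1cc(c2c1cccc2)[CH:5]=[O:9].[OH:7][C:11](=O)[C@@H]1CCC[N:2]1/[CH:6]=[CH:3]/C>>c1c2c([C@@H:5]([OH:9])[C@@H:3](/[CH:6]=[N+:2]3/[C@H]([C:11]([O-:7])=O)CCC3)C)coc2ccc1`.

The drawing shows an addition of a proline enamine to an aldehyde.

Reading the drawing: the substrate has C5 as its aldehyde carbon, with O9 as the oxygen. In the propanal proline enamine, C3 bears a methyl group and is double-bonded to C6, and C6 sits on the ring nitrogen N2. The proline ring is five-membered, as drawn. The acid group on that ring has C11 as its carbon, and O7 holds H7. On the product side C5-C3 forms, O9-H7 forms and H7-O7 breaks. That makes two bonds formed and one broken. C6-C3 falls to a single bond, N2-C6 rises to a double bond, and O9-C5 turns into a single bond. N2 carries a formal plus charge in the product, and the carboxylate carries the formal minus charge.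

The forecaster pictured one cyclic arrangement in which C3 would attack C5 while the acid would hand H7 to O9. The forecaster reasoned that in the gas phase the developing alkoxide could not exist unprotonated, so the proton would have to move substantially as the new bond formed. It expected C5-C3 to be fairly short at the saddle point, as for an enamine addition to an activated carbonyl. It expected H7-O7 to be clearly stretched, with the proton partly shared between O7 and O9. The forecaster reasoned that H7 would stay nearer O7 since the acid was a strong donor and O9 would turn basic only as the addition progressed. The forecaster reasoned that the benzofuran ring would donate into the carbonyl and should raise the barrier slightly. It argued that acid activation inside one preorganised pair would hold the electronic cost down. It judged the free energy barrier from those two effects.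

Now the calculation. The origin of both geometries and energies is the neural network potential OrbMol v2. For everything below, gas-phase free energy (low modes after Grimme, 298 K, 1 atm) is meant, counted from the two partners' complex.

Energies come in here. Across the step the calculation yields a reaction energy that comes to 5.5 kcal/mol between the minima at either end. For the climb it gives a 20.8 kcal/mol barrier. The blind guess of 14.0 kcal/mol for the barrier lies 6.8 kcal/mol under the calculated value. Just one starting conformer and arrangement of the partners was followed.

Next the new carbon-carbon bond. The product has C5-C3 of length 1.57 Å at the path's product end, and the saddle point has C5-C3 at 2.19 Å at the transition state. The forecast of 2.02 Å for C5-C3 is 0.17 Å shorter than the calculated value.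

A note on the bond orders: GFN2-xTB supplied the bond orders, of Wiberg's kind. Around the carbon frame the transition state shows a bond order of 0.34 for C5-C3 at the saddle, with a bond order of 1.39 for C6-C3 and a bond order of 1.39 for N2-C6. On the oxygen atoms the same structure has a bond order of 1.35 for O9-C5 and a bond order of 1.33 for O7-C11. For the proton it has a bond order of 0.55 for O9-H7 and a bond order of 0.27 for H7-O7.

Then the proton's distances. The optimised transition state has O9-H7 at 1.11 Å at the transition state, and the product has O9-H7 of length 0.98 Å at the path's product end. On the acid side the reactant has H7-O7 at 0.98 Å in the path's first minimum, and the transition state has H7-O7 of length 1.31 Å in the transition structure. The forecast of 1.15 Å for H7-O7 is 0.16 Å shorter than the calculated value. The guess that H7 would stay nearer O7 did not hold, as it lies nearer O9 at the saddle point. The potential aims to copy ωB97M-V in def2-TZVPD. A shift fitted to DFT on like steps lowered the energy of the saddle point by three tenths of a kcal/mol.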